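`CCC[C:6]#[N+:4][S-:2].c1coc([CH:7]=[CH2:1])n1`

The question is what happens to the cycloaddition of the nitrile sulfide `CCC[C:6]#[N+:4][S-:2]` to an alkene when the oxazol-2-yl group on C7 is exchanged for a cyclopropyl group.

As drawn, the dipole carries a propyl group on C6 and ends in S2, with N4 between them. The alkene `[CH2:1]=[CH:7]c1ncco1` carries the oxazol-2-yl ring on C7, joined through the ring carbon that stands between nitrogen and oxygen. The alkene `[CH2:1]=[CH:7]C1CC1` carries the cyclopropyl ring on C7. C1 is the bare methylene end in both. Two bonds form, C6-C1 and S2-C7. The products `CCC[C:6]1=[N:4][S:2][C@H:7](c2ncco2)[CH2:1]1` and `CCC[C:6]1=[N:4][S:2][C@@H:7](C2CC2)[CH2:1]1` each hold a five-membered ring. The change sits directly on C7, an atom that gains a bond.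

From the structures one would expect the oxazol-2-yl ring to lower the empty orbital of the alkene. The forecaster pictured an uneven transition state with charge and spin building up at C7. That ring should spread this charge and spin over itself. The forecaster thought the cyclopropyl group would be a mild donor that leaves the empty orbital of the alkene unchanged. It judged that this alkene would be a sluggish partner for the dipole. The forecaster expected the oxazol-2-yl member to have the lower barrier, and it guessed a size for the gap.

Barriers are counted from the separated molecules; unless something else is named they are given in electronic energy, in the gas phase, at ωB97M-V/def2-TZVP//B3LYP-D3(BJ)/def2-SVP. The blind forecast that the oxazol-2-yl member would have the lower barrier holds: the barrier in electronic energy above the separated molecules at ωB97M-V/def2-TZVP//B3LYP-D3(BJ)/def2-SVP in the gas phase for the oxazol-2-yl member, 6.2 kcal/mol, is lower than that for the cyclopropyl member, 9.7 kcal/mol. Set side by side, the barrier in electronic energy above the separated molecules at ωB97M-V/def2-TZVP//B3LYP-D3(BJ)/def2-SVP in the gas phase of the oxazol-2-yl member lies 3.5 kcal/mol below that of the cyclopropyl member. On the size of that gap, the blind forecast of 2.5 kcal/mol for the gap by which the oxazol-2-yl member would lie below the other, both barriers taken in electronic energy above the separated molecules at ωB97M-V/def2-TZVP//B3LYP-D3(BJ)/def2-SVP in the gas phase, came out 1.0 kcal/mol too small, which counts as a hit.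

Now the transition state of each member. The bond orders are of Wiberg's kind, in the IAO basis, at B3LYP-D3(BJ)/def2-SVP. The group stands on C7. The bond to ask about at once is S2-C7, then C6-C1 at the methylene end, then how evenly the two change. The two members are about the same in the C6-C1 distance, the S2-C7 distance, the mean share of their change in bond order that the two forming bonds have made and the synchronicity, all at the transition state. Along the path, the transition state is early in both members.

The step ends at the ring products, and the reaction energy in electronic energy between the separate, relaxed molecules of the two sides at ωB97M-V/def2-TZVP//B3LYP-D3(BJ)/def2-SVP in the gas phase for the cyclopropyl member, -50.3 kcal/mol, is lower than that for the oxazol-2-yl member, -48.5 kcal/mol.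

One more pair of barriers remains: the barrier in electronic energy above the separated molecules at B3LYP-D3(BJ)/def2-SVP in the gas phase for the cyclopropyl member, 4.2 kcal/mol, is higher than that for the oxazol-2-yl member, -0.2 kcal/mol.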